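Read the drawings before anything else. In `CC(C)(C)OC(=O)[CH2:3][C:9](=O)[CH:1]=[N+:4]=[N-:8]` and `[N-:8]=[N+:4]=[CH:1][C:9](=O)[CH2:3]C1OCCO1` the carbonyl carbon C9 is bonded to the diazo carbon C1 on one side and to the methylene carbon C3 on the other. Each molecule ends as a ketene and dinitrogen: C1-N4 breaks, C3-C9 breaks, and C3-C1 forms. The atom C3 moves from C9 to C1. The one difference is the group on C3, an atom that itself gains one bond and loses another: a tert-butoxycarbonyl group in the first member, a dioxolanyl group in the second.

What can be said of the barrier from the structures alone? Only an expectation. The forecaster reasoned that the barrier would depend on how willingly the C3-C9 bond gave its electrons to C1 as the nitrogen left. It reasoned that the ester carbonyl would pull density from C3 and resist positive charge there. It argued that the ring oxygens of the other group would act more weakly through their saturated carbon. It also reasoned that the two carbonyls of the tert-butoxycarbonyl member would align their dipoles in the reactant and add to its barrier. The forecaster expected the dioxolanyl member to have the lower barrier and put a size on the gap.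

Unless something else is named, an energy here is an electronic energy at ωB97M-V/def2-TZVP on geometries from B3LYP-D3(BJ)/def2-SVP in the gas phase, and a barrier is counted from the reactant at its lowest located minimum. On the order of the two members, the blind forecast that the 1,3-dioxolan-2-yl member would have the lower barrier holds: the barrier in electronic energy above the reactant at its lowest located minimum at ωB97M-V/def2-TZVP//B3LYP-D3(BJ)/def2-SVP in the gas phase for the tert-butoxycarbonyl member, 34.3 kcal/mol, is higher than that for the 1,3-dioxolan-2-yl member, 32.4 kcal/mol. The blind forecast of 2.0 kcal/mol for the gap by which the 1,3-dioxolan-2-yl member would lie below the other, both barriers taken in electronic energy above the reactant at its lowest located minimum at ωB97M-V/def2-TZVP//B3LYP-D3(BJ)/def2-SVP in the gas phase, came out 0.1 kcal/mol too large, which counts as a hit. For the pair, the barrier in electronic energy above the reactant at its lowest located minimum at ωB97M-V/def2-TZVP//B3LYP-D3(BJ)/def2-SVP in the gas phase of the tert-butoxycarbonyl member lies 1.9 kcal/mol above that of the 1,3-dioxolan-2-yl member.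

That is one number for each member. What has to be known next is what each transition state looks like, starting at the two bonds to C3, the atom that carries the group. Charges are IAO charges and bond orders are Wiberg bond orders in the IAO basis, at B3LYP-D3(BJ)/def2-SVP. The optimised structures have 2.21 Å for C3-C1 and 1.61 Å for C3-C9 and 2.19 Å for C1-N4 at the transition state of the tert-butoxycarbonyl member, and 2.21 Å for C3-C1 and 1.59 Å for C3-C9 and 2.22 Å for C1-N4 at the transition state of the 1,3-dioxolan-2-yl member. Does anything here separate the two members? The two members are about the same in the C3-C1 distance, the C3-C9 distance, the charge on C9, the charge on C1 and the charge on N4, all at the transition state.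

That leaves C1-N4, the bond to the departing nitrogen, and how far it has come against the two bonds to C3 in each member. At the transition state of the tert-butoxycarbonyl member, C1-N4 is further along than C3-C1, and at the transition state of the tert-butoxycarbonyl member, C3-C9 is less advanced than C1-N4. C1-N4 is further along than C3-C1 at the transition state of the 1,3-dioxolan-2-yl member, and at the transition state of the 1,3-dioxolan-2-yl member, C1-N4 is further along than C3-C9. Where does each structure stand between reactant and products? The transition state is central in both members.

What of the charge on C3 itself? The charge on C3 at the transition state of the 1,3-dioxolan-2-yl member, -0.27 e, is more positive than that at the transition state of the tert-butoxycarbonyl member, -0.32 e. And where does each step end? The reaction energy in electronic energy between the separate, relaxed molecules of the two sides at ωB97M-V/def2-TZVP//B3LYP-D3(BJ)/def2-SVP in the gas phase for the 1,3-dioxolan-2-yl member, -35.3 kcal/mol, is lower than that for the tert-butoxycarbonyl member, -32.8 kcal/mol. One check remains: the barrier in electronic energy above the reactant at its lowest located minimum at B3LYP-D3(BJ)/def2-SVP in the gas phase for the 1,3-dioxolan-2-yl member, 44.4 kcal/mol, and that for the tert-butoxycarbonyl member, 45.1 kcal/mol, are about the same.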